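`[H]/[N:6]=[N+:5](\[NH-:9])[C:3](=O)O`

Two bonds carry this step: N9-C3 forms and C3-N5 breaks. In the reactant `[H]/[N:6]=[N+:5](\[NH-:9])[C:3](=O)O` the carboxylic acid carbon C3 is attached to the central nitrogen N5, which bears a formal positive charge and is drawn with a double bond to N6. Its other neighbour, N9, holds one hydrogen and a formal negative charge. In the product `[H]/[N:6]=[N:5]\[NH:9][C:3](=O)O` the same carbon is attached to N9, and neither nitrogen is drawn with a charge. The acid group thus passes from one nitrogen to the adjacent one, while the chain of three nitrogen atoms stays intact. At the saddle point C3, N5 and N9 form a three-membered ring of reacting atoms. N6 lies outside that ring.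

The saddle point and the minima on both sides of it were optimised at a single level, and every other level enters as a single point on those structures. How high is the barrier of this shift at the level of the geometries? What does each of the other levels give for it, and by how much does each differ from the geometry's own level? Before any energy, the convention: the level is B3LYP-D3(BJ)/def2-SVP in the gas phase and the energies are given in electronic energy, unless something else is named; a barrier is counted from the minimum at the reactant end of the path.

For the migration of the acid group, on the geometries optimised at B3LYP-D3(BJ)/def2-SVP, the saddle point's and those of the minima on both sides, the barrier in electronic energy above the minimum at the reactant end of the path in the gas phase comes to 41.5 kcal/mol at B3LYP-D3(BJ)/def2-SVP, 41.1 kcal/mol at B3LYP/def2-SVP, 39.2 kcal/mol at M06-2X/def2-TZVP and 39.2 kcal/mol at ωB97M-V/def2-TZVP.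

The reaction energies belong in a separate paragraph. The geometry's own level yields a -29.1 kcal/mol reaction energy in electronic energy between the minima at the two ends of the path at B3LYP-D3(BJ)/def2-SVP in the gas phase. With the dispersion term left out, the result is a -29.1 kcal/mol reaction energy in electronic energy between the minima at the two ends of the path at B3LYP/def2-SVP//B3LYP-D3(BJ)/def2-SVP in the gas phase. The next level returns a -31.2 kcal/mol reaction energy in electronic energy between the minima at the two ends of the path at M06-2X/def2-TZVP//B3LYP-D3(BJ)/def2-SVP in the gas phase. The remaining level has a -31.3 kcal/mol reaction energy in electronic energy between the minima at the two ends of the path at ωB97M-V/def2-TZVP//B3LYP-D3(BJ)/def2-SVP in the gas phase.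

The shifts of the barrier come next, in the same order of levels. As for the dispersion correction, at B3LYP-D3(BJ)/def2-SVP, in electronic energy, the D3(BJ) dispersion term moves the barrier, counted from the minimum at the reactant end of the path, by 0.4 kcal/mol, which counts as about the same. For the next level, set against B3LYP-D3(BJ)/def2-SVP, M06-2X/def2-TZVP//B3LYP-D3(BJ)/def2-SVP lowers the barrier, counted from the minimum at the reactant end of the path, by 2.3 kcal/mol, both in electronic energy in the gas phase. For the remaining level, set against B3LYP-D3(BJ)/def2-SVP, ωB97M-V/def2-TZVP//B3LYP-D3(BJ)/def2-SVP lowers the barrier, counted from the minimum at the reactant end of the path, by 2.4 kcal/mol, both in electronic energy in the gas phase.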